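`CC(C)(C)[C+]([CH:4]=[CH2:2])/[CH:1]=[CH:7]/F`

Bonds to settle, by label: C2-C7, C2-C4 and C1-C7, all three in `CC(C)(C)[C+]([CH:4]=[CH2:2])/[CH:1]=[CH:7]/F>>CC(C)(C)C1=[CH:1][C@@H:7](F)[CH2:2][CH+:4]1`. The step drawn here, read from left to right, is a 4 pi electrocyclic ring closure of a pentadienyl cation.

Going through the reactant `[CH2:2]=[CH:4][C+](/[CH:1]=[CH:7]/F)C(C)(C)C` atom by atom, for my own later use. The central carbon has no label. It carries the formal positive charge and the tert-butyl group, and two arms branch off it. One arm is C4 and C2, joined by a double bond, with C2 as a bare methylene end. The other arm is C1 and C7, also joined by a double bond, with C7 bearing one hydrogen and one fluorine. That second double bond is drawn trans. Read straight through, the carbons make an open chain of five: C2, C4, the central carbon, C1, C7. So C2 and C7 are the two chain ends.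

Now the changes. C2-C7 forms, and it is the one new bond of the step. It joins the two chain ends, so a ring closes. C2-C4 drops to a single bond. C1-C7 drops to a single bond. No bond breaks outright, no atom leaves, and the whole thing stays a cation.

The product `CC(C)(C)C1=[CH:1][C@@H:7](F)[CH2:2][CH+:4]1` has a ring of five carbons. Going round it: the carbon with the tert-butyl group, C1, C7, C2, C4, and back to the tert-butyl carbon. As drawn, the one remaining double bond of the ring links C1 to the tert-butyl carbon, and the formal positive charge stands on C4. C7 is now a ring carbon with its hydrogen and fluorine, and it is drawn with a defined configuration. C2 is a ring methylene between C7 and C4.

What sits at the reacting atoms, then. The fluorine stands directly on C7, one of the two atoms of the new bond. C2, the other atom of that bond, bears hydrogens and no other group. C1 and C4 each bear one hydrogen. The tert-butyl group stands on neither chain end: it is on the central carbon, bonded directly to C1 and to C4.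

A bond's progress is the share made of its change in Wiberg bond order from end to end of the path; the energies, electronic, in the gas phase, at B3LYP-D3(BJ)/def2-SVP, count from the minimum at the reactant end of the path. 10.2 kcal/mol up to the saddle point, -4.6 kcal/mol from end to end of the path. The saddle point in numbers: C2-C7 2.11 Å (bond order 0.41). The 180 steps of its class, computed alike, have a median of 29% for how far the forming bond has come at the saddle point, and eight of ten lie between 21% and 43%; here it is 39%: this step lies inside that span. Cut in two at their median reaction energy, -21.1 kcal/mol, these steps part so: the more downhill half has its saddle points at a median of 25%, the other half at 38%: in this class the bonds have come less far at the saddle points of the more downhill steps; this step is of the less downhill half. Beside two other classes computed alike, from the most downhill on, each with its median reaction energy and the median of how far the bonds have come at its saddle points: 169 steps of the kind a retro-Diels-Alder loss of carbon dioxide from the bicyclic adduct of a 2-pyrone and an alkyne: -53.1 kcal/mol, 39%; this step's own class, 180 steps: -21.1 kcal/mol, 29%; 136 steps of the kind a 1,3-shift of a silyl group from carbon to oxygen: -7.9 kcal/mol, 54%. In this step's class the bonds have come within 14 points of the class's median in eight of ten or more of the steps: so much to allow for on a next step of the class; less far the more downhill that next step is.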